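`CS/[CH:4]=[CH:3]/[CH:7]=[CH2:5].C[C:6](C=O)=[CH2:1]`

The only change between the two dienes is the group on C4: methylthio in `C=C/C=C/SC`, methoxy in `C=C/C=C/OC`. Everything else is shared, including the partner, the aldehyde `[CH2:1]=[C:6](C)C=O`, which carries a methyl and a formyl group on C6 and a methylene end at C1. Written out with atom labels, the methylthio reaction is `CS/[CH:4]=[CH:3]/[CH:7]=[CH2:5].C[C:6](C=O)=[CH2:1]>>CS[C@H:4]1[CH:3]=[CH:7][CH2:5][C@@:6](C)(C=O)[CH2:1]1`. Two bonds form: C4-C1 and C5-C6. A six-membered ring closes in the product. C7-C3 rises to a double bond, while C3-C4, C5-C7 and C6-C1 each drop to a single bond. The group stands directly on a reacting atom: C4 gains a bond to C1 and keeps its oxygen or sulfur. C5, at the other end of the diene, carries hydrogens alone.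

A chemist swapping one of these dienes for the other has plain questions. How high is the barrier with each group? What does the transition state look like in each case? And where does each reaction end?

The barrier comes first. What follows is electronic energy at ωB97M-V/def2-TZVP on geometries from B3LYP-D3(BJ)/def2-SVP in the gas phase, with each barrier counted from the separated molecules, wherever nothing else is named. In the calculation, going from the methoxy member to the methylthio member lowers the barrier in electronic energy above the separated molecules at ωB97M-V/def2-TZVP//B3LYP-D3(BJ)/def2-SVP in the gas phase by 1.6 kcal/mol, from 21.5 kcal/mol to 19.9 kcal/mol.

Now the structures at the top of that barrier. Charges are IAO charges and bond orders are Wiberg bond orders in the IAO basis, at B3LYP-D3(BJ)/def2-SVP. The group stands on C4. The next bond to ask about is the one that C4 makes to C1. How long is it in each member, set against C5-C6 at the other end of the diene? C4-C1 at the transition state of the methoxy member, 2.08 Å, is shorter than C5-C6, 2.36 Å. C4-C1 at the transition state of the methylthio member, 2.10 Å, is shorter than C5-C6, 2.39 Å. Which of the two new bonds has come further? At the transition state of the methoxy member, C4-C1 is further along than C5-C6, and C4-C1 is further along than C5-C6 at the transition state of the methylthio member. How far along the path do these structures sit? In the calculation, the transition state is early in both members. Set side by side, the two members are about the same in the C5-C6 distance, the C4-C1 distance, the charge on C5 and the charge on C6, all at the transition state.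

That leaves the carbon holding the group. What charge does C4 carry in each member? The charge on C4 at the transition state of the methoxy member, 0.10 e, is more positive than that at the transition state of the methylthio member, -0.21 e. And at C1, the partner's end of the same new bond? The methoxy member shows a charge of -0.27 e on C1 at the transition state of the methoxy member, and the methylthio member shows a charge of -0.25 e on C1 at the transition state of the methylthio member.

Where does each reaction end, once the ring has closed? The reaction energy in electronic energy between the separate, relaxed molecules of the two sides at ωB97M-V/def2-TZVP//B3LYP-D3(BJ)/def2-SVP in the gas phase for the methylthio member, -41.2 kcal/mol, is lower than that for the methoxy member, -39.0 kcal/mol.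

A second reading of the barriers closes the comparison. The barrier in electronic energy above the separated molecules at B3LYP-D3(BJ)/def2-SVP in the gas phase for the methylthio member, 13.3 kcal/mol, is lower than that for the methoxy member, 15.1 kcal/mol.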